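`c1coc(/[CH:6]=[CH:2]/[CH:5]=[CH2:4])c1.C1COC([CH:3]=[O:8])O1`

One position varies in this series, the group on C6, and five groups are tried there: 2-furyl, methyl, methylthio, fluoro and methoxymethyl. Before any energy, what has to be known is what reacts, and the 2-furyl member as drawn answers that: `c1coc(/[CH:6]=[CH:2]/[CH:5]=[CH2:4])c1.C1COC([CH:3]=[O:8])O1>>c1coc([C@@H:6]2[CH:2]=[CH:5][CH2:4][C@H:3](C3OCCO3)[O:8]2)c1`. Each member joins a diene of this kind, here `[CH2:4]=[CH:5]/[CH:2]=[CH:6]/c1ccco1`, to the same aldehyde, `[O:8]=[CH:3]C1OCCO1`, whose carbon C3 carries a five-membered ring with two oxygens. Two bonds form in each member, C4-C3 and C6-O8. The atoms C3, C4, C5, C2, C6 and O8 make up the new ring of six atoms. In the same step C3-O8, C4-C5 and C2-C6 each drop to a single bond, and C5-C2 rises to a double bond.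

Where does the variation sit? C4 is a bare methylene end in all five. C6 is the other end of the diene, and O8 forms its bond there, so the varied group stands directly on a reacting atom. Which atom of the group touches C6? In `[CH2:4]=[CH:5]/[CH:2]=[CH:6]/SC` it is sulfur, which also bears a methyl group, and in `[CH2:4]=[CH:5]/[CH:2]=[CH:6]/F` it is fluorine. The other three members have carbon there: the methyl carbon in `[CH2:4]=[CH:5]/[CH:2]=[CH:6]/C`, a ring carbon in the 2-furyl member, and in `[CH2:4]=[CH:5]/[CH:2]=[CH:6]/COC` a methylene carbon that separates an oxygen from C6. That makes three groups as drawn: carbon, sulfur and fluorine.

Does this grouping say anything about the barriers? A sceptic needs the energies before answering, and the convention comes first: unless something else is named, barriers are counted from the separated molecules and given in electronic energy, in the gas phase, at ωB97M-V/def2-TZVP//B3LYP-D3(BJ)/def2-SVP. Start with two of the groups bonded through carbon. The barrier in electronic energy above the separated molecules at ωB97M-V/def2-TZVP//B3LYP-D3(BJ)/def2-SVP in the gas phase for the 2-furyl member, 17.0 kcal/mol, and that for the methyl member, 16.4 kcal/mol, are about the same. The third of them comes paired with the fluoro member. The barrier in electronic energy above the separated molecules at ωB97M-V/def2-TZVP//B3LYP-D3(BJ)/def2-SVP in the gas phase for the fluoro member, 16.1 kcal/mol, and that for the methoxymethyl member, 15.6 kcal/mol, are about the same. One member remains. The lowest barrier in electronic energy above the separated molecules at ωB97M-V/def2-TZVP//B3LYP-D3(BJ)/def2-SVP in the gas phase in the series is 13.6 kcal/mol, for the methylthio member. How wide is the whole spread? The calculation has a range of 3.4 kcal/mol between the lowest and the highest value of the barrier in electronic energy above the separated molecules at ωB97M-V/def2-TZVP//B3LYP-D3(BJ)/def2-SVP in the gas phase in the series.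

What changes from member to member along with these numbers? One quantity at a time has to be tested. Now the reaction energies. In rising order of the reaction energy in electronic energy between the separate, relaxed molecules of the two sides at ωB97M-V/def2-TZVP//B3LYP-D3(BJ)/def2-SVP in the gas phase: the fluoro member, -38.6 kcal/mol; the methoxymethyl member, -33.7 kcal/mol, and the methyl member, -33.7 kcal/mol, about the same; the methylthio member, -32.1 kcal/mol; the 2-furyl member, -27.7 kcal/mol. Does the reaction energy go along with the barrier here? Among the five members, in three of the five pairs that differ in both, the lower barrier in electronic energy above the separated molecules at ωB97M-V/def2-TZVP//B3LYP-D3(BJ)/def2-SVP in the gas phase goes with the higher reaction energy between the separate, relaxed molecules of the two sides, in the other two with the lower: the two do not go one way together.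

Next comes the geometry of the saddle point. How long is C6-O8 there, the new bond at the atom that bears the group? In rising order of the length of C6-O8 at the transition state: the fluoro member, 2.11 Å; the methoxymethyl member, 2.16 Å, and the methyl member, 2.16 Å, about the same; the 2-furyl member, 2.30 Å, and the methylthio member, 2.32 Å, about the same. And the other new bond? The optimised structures place C4-C3 at 2.01 Å at the transition state of the fluoro member and C4-C3 at 1.91 Å at the transition state of the methylthio member.

Lengths alone leave open how evenly the bonding changes, and that needs a measure: the bond orders are of Wiberg's kind, in the IAO basis, at B3LYP-D3(BJ)/def2-SVP. How evenly do the two new bonds change? In rising order of the synchronicity at the transition state: the methylthio member, 0.53, and the 2-furyl member, 0.57, about the same; the fluoro member, 0.71, and the methyl member, 0.73, and the methoxymethyl member, 0.74, about the same. Where on the path do the five stand? The transition state is early in all five members. What remains is to look at the two members with an atom other than carbon on C6. C4-C3 is further along than C6-O8 at the transition state of the methylthio member, and the two forming bonds have made 36% of their change in bond order on average at the transition state of the methylthio member. At the transition state of the fluoro member, C4-C3 is further along than C6-O8, and the two forming bonds have made 36% of their change in bond order on average at the transition state of the fluoro member.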